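Before any number is quoted, what is there to see? In `N#Cc1[c:11]([O:6][CH2:3][CH:9]=[CH2:4])[cH:8][cH:2][cH:12][cH:10]1` the ring carbon C11 bears the ether oxygen O6, and O6 carries an allyl chain that runs C3, C9, C4. On one side of C11 stands the ring carbon with the cyano group, on the other side C8, which bears only a hydrogen. In the product `N#CC1=[CH:10][CH:12]=[CH:2][C@@H:8]([CH2:4][CH:9]=[CH2:3])[C:11]1=[O:6]` the allyl chain hangs on C8 by its other end. C8-C4 forms and O6-C3 breaks. C11-O6 rises to a double bond, C3-C9 rises to a double bond, and C9-C4 drops to a single bond. The atoms O6, C3, C9, C4, C8 and C11 make up the ring of six at the transition state, which is a chair, while bonds of the benzene ring change outside it.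

How high is the saddle point, and what does that question mean? A convention has to be fixed: unless something else is named, an energy here is an electronic energy at ωB97M-V/def2-TZVP on geometries from B3LYP-D3(BJ)/def2-SVP in the gas phase, and a barrier is counted from the reactant at its lowest located minimum. By that convention the step has a 40.0 kcal/mol barrier in electronic energy above the reactant at its lowest located minimum at ωB97M-V/def2-TZVP//B3LYP-D3(BJ)/def2-SVP in the gas phase.

What has to be known next is the kind of energy. Zero-point energy is the vibrational energy that a molecule keeps even in its ground state of vibration. With it included the calculation finds a 38.5 kcal/mol barrier in electronic energy with zero-point energy above the reactant at its lowest located minimum at ωB97M-V/def2-TZVP//B3LYP-D3(BJ)/def2-SVP in the gas phase. Then comes a 38.1 kcal/mol barrier in enthalpy above the reactant at its lowest located minimum at ωB97M-V/def2-TZVP//B3LYP-D3(BJ)/def2-SVP in the gas phase. The next kind yields a 39.6 kcal/mol barrier in free energy (harmonic, 1 atm) above the reactant at its lowest located minimum at ωB97M-V/def2-TZVP//B3LYP-D3(BJ)/def2-SVP in the gas phase. Does the treatment of the low modes matter? With it changed, the same saddle point shows a 39.2 kcal/mol barrier in free energy (low modes after Grimme, 1 atm) above the reactant at its lowest located minimum at ωB97M-V/def2-TZVP//B3LYP-D3(BJ)/def2-SVP in the gas phase. And the standard state? There the result is a 39.2 kcal/mol barrier in free energy (low modes after Grimme, 1 M) above the reactant at its lowest located minimum at ωB97M-V/def2-TZVP//B3LYP-D3(BJ)/def2-SVP in the gas phase.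

What do other levels say of the same geometries? Side by side, on the geometries optimised at B3LYP-D3(BJ)/def2-SVP, the saddle point's and those of the minima on both sides, the barrier in electronic energy above the reactant at its lowest located minimum in the gas phase comes to 33.8 kcal/mol at B3LYP-D3(BJ)/def2-SVP, 41.2 kcal/mol at M06-2X/def2-TZVP, 35.6 kcal/mol at PBE0-D3(BJ)/def2-TZVP, 38.2 kcal/mol at ωB97X-D/6-311+G(d,p) and 40.0 kcal/mol at ωB97M-V/def2-TZVP. Against the geometry's own level, going from B3LYP-D3(BJ)/def2-SVP to PBE0-D3(BJ)/def2-TZVP//B3LYP-D3(BJ)/def2-SVP, in electronic energy in the gas phase, raises the barrier, counted from the reactant at its lowest located minimum, by 1.8 kcal/mol. Likewise, going from B3LYP-D3(BJ)/def2-SVP to ωB97X-D/6-311+G(d,p)//B3LYP-D3(BJ)/def2-SVP, in electronic energy in the gas phase, raises the barrier, counted from the reactant at its lowest located minimum, by 4.4 kcal/mol. Further, going from B3LYP-D3(BJ)/def2-SVP to M06-2X/def2-TZVP//B3LYP-D3(BJ)/def2-SVP, in electronic energy in the gas phase, raises the barrier, counted from the reactant at its lowest located minimum, by 7.4 kcal/mol.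

What does a surrounding medium do? For one model of toluene, going from the gas phase to a conductor-like polarizable continuum model of toluene at B3LYP-D3(BJ)/def2-SVP, in electronic energy, lowers the barrier, counted from the reactant at its lowest located minimum, by 1.3 kcal/mol. For the other, going from the gas phase to the SMD (solvation model based on density) continuum model of toluene at B3LYP-D3(BJ)/def2-SVP, in electronic energy, moves the barrier, counted from the reactant at its lowest located minimum, by 0.9 kcal/mol, which counts as about the same. Turning to acetonitrile, going from the gas phase to a conductor-like polarizable continuum model of acetonitrile at B3LYP-D3(BJ)/def2-SVP, in electronic energy, lowers the barrier, counted from the reactant at its lowest located minimum, by 2.4 kcal/mol. Finally, going from the gas phase to the SMD (solvation model based on density) continuum model of acetonitrile at B3LYP-D3(BJ)/def2-SVP, in electronic energy, lowers the barrier, counted from the reactant at its lowest located minimum, by 2.0 kcal/mol.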